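The question: in the step `C[C:3](C)=[N+:1](CC#N)[B-:6](F)(F)[CH2:8][CH:7]=[CH2:2]>>C[C:3](C)([CH2:2][CH:7]=[CH2:8])[N:1](CC#N)[B:6](F)F`, what is each molecule, and which bonds between labelled atoms are new or gone?

The step drawn here, read from left to right, is a transfer of the allyl group from boron to the imine carbon within the adduct of an allylborane with an imine, over a ring of six, giving an aminoborane.

Two methyl groups sit on C3, the imine carbon, which is joined to N1 by a double bond. A cyanomethyl group sits on N1, which bears a formal positive charge. Next to N1 stands B6, with a formal negative charge, two fluorine atoms and the allyl group, attached through its methylene end C8. Within that allyl group, C7 carries the double bond to the terminal methylene C2. All these atoms belong to one molecule on the left side, the adduct. The right side is also a single molecule, the aminoborane, and it carries no formal charges. C2-C3 forms, and this new bond puts the allyl group on C3 through C2. C8-B6 breaks, which leaves B6 with three neighbours in place of four. C7-C8 rises to a double bond, C2-C7 drops to a single bond and N1-C3 drops to a single bond. C8 is the terminal methylene of the allyl group on the right side.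

Each reaction energy is the difference between the reactant and the product, each at its lowest located minimum: what the product side has, less what the reactant side has; the geometries, the harmonic frequencies and the energies all come from one level, B3LYP-D3(BJ)/def2-SVP in the gas phase; throughout this class one molecule becomes another. This step's reaction energy is -16.2 kcal/mol in electronic energy and -14.0 kcal/mol with zero-point energy: a correction of +2.2 kcal/mol. Every vibration keeps some energy even at absolute zero, its zero-point energy; the number of molecules stays the same, so no free motion is traded for vibration: the correction comes from vibrations that have grown stiffer or softer. Over 14,077 computed steps of every class in which one molecule becomes another (up to 26 non-hydrogen atoms), around a median of 0.0 kcal/mol, four in five of the corrections lie from -0.9 kcal/mol to +1.8 kcal/mol; for a step whose class is not counted, that gives: the electronic reaction energy as it stands, margin 1.8 kcal/mol. +1.8 kcal/mol is the median correction of 42 counted steps of this one class; four in five of them lie from +1.4 kcal/mol to +2.2 kcal/mol; the step told here stands at the upper end of that range. Knowing the class sharpens the estimate: add 1.8 kcal/mol to the electronic reaction energy of a further step to reach the one with zero-point energy, margin 0.4 kcal/mol, as far as that range reaches from the median; neither margin says how accurate a reaction energy is at this level: each measures the spread of the correction. This step by the coarser rule: -16.2 kcal/mol unchanged, against -14.0 kcal/mol from the calculation, a gap of 2.2 kcal/mol, outside that rule's margin of 1.8 kcal/mol. Worked with the class's median, -16.2 kcal/mol plus 1.8 kcal/mol comes to -14.4 kcal/mol, 0.4 kcal/mol from the computed -14.0 kcal/mol, inside the class's margin of 0.4 kcal/mol; of the two the class's rule lands nearer.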